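Student: Which bonds have to be made and broken in `CCC/[C:3]([CH2:1]CC)=[O+:5]/[O-:4]>>CCC/[C:3](=[CH:1]/CC)[O:5][OH:4]`?

Tutor: H1-O4 has to be made and H1-C1 has to be broken. As drawn, from left to right, this step is a 1,4-shift of a hydrogen from the syn alkyl group of a carbonyl oxide to its end oxygen. The reactant `CCC[C:3]([CH2:1]CC)=[O+:5][O-:4]` is a carbonyl oxide: C3 carries two propyl chains and a double bond to O5, and O5 is joined to O4, with a formal positive charge on O5 and a formal negative charge on O4. C3 has no hydrogen of its own. C1 is the methylene carbon of one propyl chain; besides H1 it bears one further hydrogen and an ethyl group. The product `CC/[CH:1]=[C:3](/CCC)[O:5][OH:4]` is an alkenyl hydroperoxide with no formal charge. C1-C3 rises to a double bond and C3-O5 drops to a single bond.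

As its zero a barrier has the reactant at its lowest located minimum; one level serves throughout, B3LYP-D3(BJ)/def2-SVP, and the energies are electronic; no structure was relaxed in a solvent model: each such model acts on the gas-phase geometries as they are. The barrier of this step is 18.4 kcal/mol in the gas phase, 20.0 kcal/mol in a conductor-like polarizable continuum model of toluene, a shift of +1.6 kcal/mol with the change of medium. With 62 steps of this class counted, the same change of medium shifts the barrier by +1.0 kcal/mol in the median, and by +0.5 kcal/mol to +1.6 kcal/mol in eight of ten; this step, itself counted, lies at the upper edge of that span. Where a further step of this class comes in, add 1.0 kcal/mol to the value in the gas phase, and the result estimates that step's barrier in the conductor-like model of toluene; the margin on that is 0.6 kcal/mol (so far does the span reach from its median); the margin is on the shift alone, not on how true the continuum model is; more than half of the median shift is margin here (0.6 kcal/mol of 1.0 kcal/mol): the direction carries to a further step, the size much less so. On the present step 18.4 kcal/mol plus 1.0 kcal/mol comes out at 19.4 kcal/mol, while the conductor-like model of toluene gives 20.0 kcal/mol; the gap, 0.6 kcal/mol, lies inside the margin; without the 1.0 kcal/mol of the rule the gap is 1.6 kcal/mol.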